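In the drawn reaction `C[C:4]1=[CH:2][CH:12]=[C:6](c2ccco2)[CH2:11][CH2:1]1.[CH2:13]=[CH2:10]>>C[c:4]1[cH:2][cH:12][c:6](-c2ccco2)[cH:11][cH:1]1.[CH3:13][CH3:10]`, the ring of the first reactant carries a methyl group on C4 and a furan ring on C6, and C2 and C12 link these two carbons on one side. On the other side lie the ring methylene carbons C1 and C11, with C1 bonded to C4 and C11 bonded to C6. Partner A is `C[C:4]1=[CH:2][CH:12]=[C:6](c2ccco2)[CH2:11][CH2:1]1`, which bears C1, C2, C4, C6, H1, H11, C11 and C12, and partner B is `[CH2:13]=[CH2:10]`, which bears C10 and C13. The step drawn here, read from left to right, is a transfer of two hydrogens from a dihydroarene to an alkene, drawn as one step. The drawing sends H11 from C11 to C13 and H1 from C1 to C10: the bonds H11-C13 and H1-C10 form, the bonds H11-C11 and C1-H1 break, and C13-C10 drops to a single bond. Do the two hydrogens travel as a pair, how far has each bond come at the saddle point, and what does the passage cost?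

The optimised transition state has H11-C13 at 1.47 Å and H1-C10 at 1.45 Å and H11-C11 at 1.29 Å and C1-H1 at 1.31 Å at the transition state. For scale, the ring holds H11-C11 measuring 1.10 Å at the reactant end of the path and C1-H1 measuring 1.11 Å. The new bonds end as H11-C13 measuring 1.10 Å at the product end of the path and H1-C10 measuring 1.10 Å. How far has each bond travelled in electronic terms? Charges are IAO charges and bond orders are Wiberg bond orders in the IAO basis, at B3LYP-D3(BJ)/def2-SVP. On the side of the partner that receives the hydrogens, H11-C13 has covered 39% of the way to its product bond order at the transition state, and H1-C10 has covered 41% of the way to its product bond order. On the ring, H11-C11 has covered 41% of the way to its product bond order, and C1-H1 has covered 43% of the way to its product bond order. The four forming and breaking bonds have made 41% of their change in bond order on average, and the transition state is central. Along the path H1-C10 and H11-C13 change together, and along the path C1-H1 and H11-C11 change together. Along the path the bonds change in one stage.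

Which partner gives electrons? In the calculation, partner A has given up 0.10 e of charge at the transition state, and partner B has taken up 0.10 e of charge at the transition state. Which pair of frontier orbitals lies closer? The gap from the HOMO of partner B to the LUMO of partner A at B3LYP-D3(BJ)/def2-SVP, 6.2 eV, is larger than the gap from the HOMO of partner A to the LUMO of partner B at B3LYP-D3(BJ)/def2-SVP, 5.3 eV.

How high is the passage? Unless something else is named, an energy here is a free energy (low modes after Grimme, 1 atm) at ωB97M-V/def2-TZVP on geometries from B3LYP-D3(BJ)/def2-SVP in the gas phase and a barrier is counted from the separated molecules. The calculation gives a 42.6 kcal/mol barrier at ωB97M-V/def2-TZVP//B3LYP-D3(BJ)/def2-SVP in the gas phase, in free energy (low modes after Grimme, 1 atm), above the separated molecules. What does it cost to bend each partner into its transition-state shape? The electronic distortion energy of partner B at B3LYP-D3(BJ)/def2-SVP in the gas phase, 11.0 kcal/mol, is smaller than that of partner A, 33.1 kcal/mol. Against this cost stands an electronic interaction energy of -20.8 kcal/mol between the two distorted partners at the transition state at B3LYP-D3(BJ)/def2-SVP in the gas phase. Where does the step end? The separated products lie at a reaction energy of -35.9 kcal/mol at ωB97M-V/def2-TZVP//B3LYP-D3(BJ)/def2-SVP in the gas phase, in free energy (low modes after Grimme, 1 atm), between the separate, relaxed molecules of the two sides.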